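`C[B:1](C)[O:5][C:8](C(F)F)=[CH2:4].[CH2:3]=[O:9]`

The bonds to be made are C4-C3 and B1-O9, and the bond to be broken is O5-B1, in the step `C[B:1](C)[O:5][C:8](C(F)F)=[CH2:4].[CH2:3]=[O:9]>>C[B:1](C)[O:9][CH2:3][CH2:4][C:8](C(F)F)=[O:5]`. The step drawn here, read from left to right, is an aldol addition of a boron enolate to an aldehyde over a ring of six in which boron passes from the enolate's oxygen to the aldehyde's. The left side holds two molecules. The enolate, `[CH2:4]=[C:8]([O:5][B:1](C)C)C(F)F`, has boron B1 on O5, and O5 stands on C8, one carbon of a carbon-carbon double bond whose other end is the methylene carbon C4. C8 also bears a difluoromethyl group, and B1 bears two methyl groups. The aldehyde is formaldehyde, `[CH2:3]=[O:9]`, with C3 as its carbonyl carbon, carrying two hydrogens, and O9 as its oxygen. The right side holds one molecule, `C[B:1](C)[O:9][CH2:3][CH2:4][C:8](=[O:5])C(F)F`. C4-C3 is the new carbon-carbon bond, joining the methylene end of the enolate to the carbon of the aldehyde. B1-O9 is the new boron-oxygen bond, and O5-B1 is lost. C4-C8 drops to a single bond, O9-C3 drops to a single bond, and C8-O5 rises to a double bond. C8 is now a ketone carbon with O5 as its carbonyl oxygen, and C3 and C4 are now two linked methylene carbons between O9 and C8. Six atoms take part in these changes: B1, O5, C8, C4, C3 and O9. A reaction energy here is the product side's energy less the reactant side's, taken between the separate, relaxed molecules of the two sides; a single level serves throughout, B3LYP-D3(BJ)/def2-SVP in the gas phase, for geometries and harmonic frequencies too; the class is one in which two molecules become one; for the free energies every species is an ideal gas at 1 atm and 298.15 K; the entropy term is minus the temperature times the change of entropy, product side less reactant side, a plus sign for entropy lost. A correction of +14.7 kcal/mol leads from this step's reaction energy of -32.7 kcal/mol in electronic energy to -18.0 kcal/mol in free energy. The entropy term alone comes to +11.2 kcal/mol: the product is one molecule where two moved and turned freely, and that motion is now vibration; beside the entropy term stands +3.5 kcal/mol of zero-point energy and thermal enthalpy. For the 30,148 computed steps of whatever class in which two molecules become one, the largest with 28 non-hydrogen atoms, the corrections have their median at +18.1 kcal/mol; +16.0 kcal/mol to +19.8 kcal/mol holds four in five; for a step whose class is not counted, that gives the rule by the count of molecules: electronic reaction energy plus 18.1 kcal/mol, margin 2.1 kcal/mol. The margin is too narrow for some kinds of joining, though, whose correction is only about 15 kcal/mol. Taken by itself, this class has 70 counted steps with a median correction of +16.3 kcal/mol, and +15.0 kcal/mol to +16.9 kcal/mol holds four in five; this step's own correction lies under that range. On a further step of the class the estimate of the reaction energy in free energy is its electronic reaction energy plus 16.3 kcal/mol, with a margin of 1.3 kcal/mol, the greatest distance from the median inside that range; at least four in five of the counted steps lie within it; what the margin covers is the correction's spread, not the error of a reaction energy. The rule by the count of molecules, worked on this step, gives -14.6 kcal/mol where the calculation has -18.0 kcal/mol: 3.4 kcal/mol apart, outside that rule's margin of 2.1 kcal/mol. With the class known, -32.7 kcal/mol plus 16.3 kcal/mol comes to -16.4 kcal/mol, which leaves 1.6 kcal/mol to the computed -18.0 kcal/mol, outside the class's margin of 1.3 kcal/mol; of the two the class's rule lands nearer.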